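As drawn, the alkyne `[CH:6]#[C:1]C(C)(C)c1ccc(Cl)cc1` ends in a terminal carbon, C6, which bears one hydrogen. Its neighbour across the triple bond, C1, bears no hydrogen and is joined to a quaternary carbon that carries two methyl groups and a para-chlorophenyl ring. The partner `C[S:5][OH:2]` has a sulfur, S5, that carries a methyl group and O2, and O2 carries H2. The whole change is written as `CC(C)(c1ccc(Cl)cc1)[C:1]#[CH:6].C[S:5][OH:2]>>CC(C)(c1ccc(Cl)cc1)[C:1](=[CH2:6])[S@:5](C)=[O:2]`. Reading the two sides against each other, H2 moves from O2 to C6, S5 becomes bonded to C1, and O2 stays on S5 as the oxygen of the sulfoxide group. C6-H2 forms, C1-S5 forms and O2-H2 breaks, so two bonds form and one breaks. Between C1 and C6 the drawing goes from a triple to a double bond, between O2 and S5 it goes from a single to a double bond, and C6 becomes a methylene end with two hydrogens. The quaternary carbon and its ring stand on C1 on both sides of the arrow, and the methyl group stays on S5.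

As drawn, from left to right, this step is a syn addition of a sulfenic acid to an alkyne over five centres, giving the vinyl sulfoxide.

The drawing leaves open where on the path the transition state stands and in what order the three bonds change. The path runs in one stage. What follows is electronic energy at B3LYP-D3(BJ)/def2-SVP in the gas phase, with each barrier counted from the complex of the two partners, wherever nothing else is named. The charges are IAO charges and the bond orders are of Wiberg's kind, in the IAO basis.

The atoms to look at are H2, with its two partners O2 and C6, and the pair C1 and S5. The point at 2% of the stretch of the path in which the bonds change has an electronic energy at B3LYP-D3(BJ)/def2-SVP in the gas phase of 5.6 kcal/mol above the complex of the two partners, with 1.91 Å for C6-H2 (bond order 0.07), 2.85 Å for C1-S5 (0.06), 0.98 Å for O2-H2 (0.80).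

Where does the transition state lie? The transition state lies at 56% of the stretch of the path in which the bonds change. Early or late is judged here by the bond orders: on average the three forming and breaking bonds have come 41% of their way at the transition state (early under 40%, late over 60%), which makes it central; the place on the way, in per cent of the stretch, is a second measure.

How high is the climb to it? The calculation finds a barrier that comes to 15.0 kcal/mol above the complex of the two partners, in electronic energy at B3LYP-D3(BJ)/def2-SVP in the gas phase. Beside it stands a barrier that comes to 18.2 kcal/mol above the complex of the two partners, in electronic energy at ωB97M-V/def2-TZVP//B3LYP-D3(BJ)/def2-SVP in the gas phase.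

Do O2-H2 and C6-H2 change together, or one after the other? Along the path O2-H2 and C6-H2 change together, and at the transition state, O2-H2 and C6-H2 are about equally far along.

Where along the stretch does each of the three bonds reach the midpoint of its change? O2-H2 is half changed at 58% of the stretch of the path in which the bonds change, C6-H2 is half changed at 59% of that stretch, and C1-S5 is half changed at 57% of that stretch.

At the next point, H2 and O2 are the atoms to look at, along with C1 and S5. The point at 76% of the stretch of the path in which the bonds change has an electronic energy at B3LYP-D3(BJ)/def2-SVP in the gas phase of 2.4 kcal/mol above the complex of the two partners, with 1.12 Å for C6-H2 (bond order 0.80), 2.24 Å for C1-S5 (0.63), 1.67 Å for O2-H2 (0.12). From the point at 76% of that stretch the energy has 18.3 kcal/mol yet to fall to the minimum at the product end of the path. The calculation gives a -15.9 kcal/mol reaction energy between the minima at the two ends of the path, in electronic energy at B3LYP-D3(BJ)/def2-SVP in the gas phase.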